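The triphenylphosphine, both carbon monoxide ligands and the triazole with its piperidine ring stay attached on both sides of this step. What changes is the fate of the hydrogen on cobalt, and your question goes straight to it: how high is the barrier for moving that hydrogen onto the alkene? Here is the cobalt hydride alkene complex passing to its alkyl: `[CoH:3]<-1(<-[C-]#[O+])(<-[CH:5](Cn2nc(cn2)[C@H]2CNCCC2)=[CH2:4]1)(<-[P:2](c1ccccc1)(c1ccccc1)c1ccccc1)<-[C-]#[O+]>>[Co:3](<-[C-]#[O+])(<-[P:2](c1ccccc1)(c1ccccc1)c1ccccc1)(<-[C-]#[O+])[CH2:4][CH2:5]Cn1ncc([C@H]2CNCCC2)n1`. Arrows in the drawing mark atoms through which ligands lend electrons to the metal, and neighbouring carbons with arrows are held side-on as one unit. In the starting complex Co3 carries triphenylphosphine and two carbon monoxide ligands, beside H3 and the alkene carbons C4 and C5. A methylene group links C5 to the triazole, and the piperidine ring sits on that triazole. In kind, the step is an insertion of an alkene into a cobalt-hydrogen bond that gives the linear alkyl. C5-H3 forms, and Co3-H3 and Co3-C5 pass into an agostic contact. The neural network potential OrbMol v2 gave the energies and geometries; OrbMol v2 imitates ωB97M-V/def2-TZVPD, and a small network taught at that level on like steps corrected geometries and energies alike. The complex was treated as a singlet at all three points.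

The forecaster was given the structures, the type of step, the method and a remark on the start, and no number. The forecaster pictured the start as a trigonal bipyramid, with H3 opposite the phosphine and the alkene lying in the plane of the carbonyls. It reasoned that C4-C5 stood across Co3-H3, so the alkene had to turn about its bond to the metal before C5 could reach H3, at some cost in back-donation. It judged hydrogen migration to a cobalt-bound alkene intrinsically easy, the hydride being mobile and its bond nondirectional, and it therefore expected a modest barrier, with the turn and the bulky phosphine adding a little. It reasoned that C5 took the hydrogen while the unhindered C4 stayed on the metal, and it gave the remote triazolyl-methyl group only a small effect. It weighed the gain of Co3-C4 and C5-H3 against the loss of the alkene hold and Co3-H3, allowed for some agostic help in the electron-poor alkyl, and expected energetics from about neutral to slightly downhill. It expected an early to middling saddle, with Co3-H3 only modestly stretched and C5-H3 still long.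

Turn now to the calculation. Counting starts at the first minimum, with gas-phase electronic energy. Your answer is a 6.8 kcal/mol barrier. The barrier comes from a single initial conformer. The end lies 3.7 kcal/mol below the start, which leaves 10.5 kcal/mol for the reverse step.

Start with the shape of the path. At the start the alkene lies across the line from Co3 to H3, and at the saddle point it is still partly turned. On Co3, P2 starts opposite H3, and at the end it stands beside H3. Follow the hydrogen next. C5-H3 passes from 1.62 Å in the transition state to 1.16 Å in the second minimum. In the first minimum Co3-H3 is 1.46 Å, at the saddle point 1.49 Å, in the second minimum 1.78 Å. The angle Co3-H3-C5 is 84° at the transition state, and the angle C4-Co3-H3 is 86° in the transition structure. Now take the carbons. Co3-C5 is 2.09 Å in the first minimum, 2.09 Å in the transition structure and 2.24 Å in the second minimum. Co3-C4 passes from 2.05 Å in the transition state to 1.95 Å in the second minimum. At the transition state C5-C4 comes to 1.41 Å; it is 1.39 Å in the first minimum and 1.50 Å in the second minimum. The drawing omits it, but at the end H3 and C5 are still held by Co3, an agostic contact.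

Keep the limits in view as well. Forms with the ligands rearranged were not computed, and no other reactive group of the molecule was tested. Zero-point energy is not part of the electronic energies, while a hydrogen moves in this step.

Now hold the forecast against all this. On the barrier the forecaster gave 9.5 kcal/mol, which is 2.7 kcal/mol too high. The guess for the end minus the start, -3.0 kcal/mol, was 0.7 kcal/mol too high. For C5-H3 at the transition state the forecast came to 1.68 Å, 0.06 Å too long. The guess for Co3-H3 in the transition state, 1.52 Å, was 0.03 Å too long. The drawing fixed which carbon ends on cobalt, and the calculation did not choose it.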